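`CC(C)(C[CH2:7][OH:2])[C:9](N)=[O:5]`

C9-H7 and O5-H2 have to form, and C7-H7 and O2-H2 have to break, in `CC(C)(C[CH2:7][OH:2])[C:9](N)=[O:5]>>CC(C)(C[CH:7]=[O:2])[CH:9](N)[OH:5]`. In this step, as in every member of its class, a carbon-hydrogen bond forms, a hydrogen-oxygen bond forms, a carbon-hydrogen bond breaks, a hydrogen-oxygen bond breaks, a carbon-oxygen single bond becomes a double bond and a carbon-oxygen double bond becomes a single bond; the members are steps that start from one molecule, all from two public data sets and recomputed here. The class takes in which changing bonds share an atom and leaves out all else in a structure; in size the members go up to 10 non-hydrogen atoms.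

What is the reactant? `CC(C)(C[CH2:7][OH:2])[C:9](N)=[O:5]` is a single molecule built on a quaternary carbon, which carries two methyl groups, a primary amide group and a two-carbon chain ending in a hydroxyl group. C9 is the amide carbon: it bears the amino group, the double bond to O5 and the bond to the quaternary carbon. C7 is the end of the chain: it bears O2, H7, a second hydrogen and the methylene group that joins it to the quaternary carbon. O2 carries H2.

How are the two reacting ends linked? In the drawing, the methylene carbon and the quaternary carbon stand between C7 and C9. At the saddle point the reacting atoms form a ring of six atoms: C7, H7, C9, O5, H2 and O2.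

What is new in the product? In `CC(C)(C[CH:7]=[O:2])[CH:9](N)[OH:5]` the chain ends in an aldehyde group, as C7-O2 rises to a double bond. C9-O5 drops to a single bond, and C9 now bears the former H7, the amino group and a hydroxyl group made of O5 and the former H2.

Geometries from B3LYP-D3(BJ)/def2-SVP; on them electronic energies in the gas phase, barriers from the minimum at the reactant end of the path.

53.2 kcal/mol at M06-2X/def2-TZVP, 52.9 kcal/mol at ωB97M-V/def2-TZVP: this step's barrier moves by -0.3 kcal/mol between the two. That move has a median of -0.9 kcal/mol in its class (80 steps computed alike) and runs from -1.5 kcal/mol to -0.3 kcal/mol in eight of ten: this step lies at the upper edge of that span. Take the barrier at M06-2X/def2-TZVP of a next step computed alike and add the median of its class; the barrier at ωB97M-V/def2-TZVP should lie within 0.6 kcal/mol of that: of the steps counted, eight of ten or more bear that out. This step's own barriers, 53.2 kcal/mol at M06-2X/def2-TZVP and 52.9 kcal/mol at ωB97M-V/def2-TZVP, differ by 0.3 kcal/mol; the sum with the median, 52.3 kcal/mol, is 0.6 kcal/mol off, within the allowance; here the barrier at M06-2X/def2-TZVP taken as it is lies nearer than the sum. This step is itself among the 80 steps counted.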